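A fluorine atom, a trifluoromethyl group and a protonated carbonyl group sit on or next to the reacting atoms of `[OH+]=C([CH:4]=[CH2:6])/[C:5](C(F)(F)F)=[CH:2]/F>>OC1=[C:5](C(F)(F)F)[C@@H:2](F)[CH2:6][CH+:4]1`. The step drawn here, read from left to right, is a Nazarov cyclisation. The reactant is a protonated ketone. Its carbonyl carbon carries no label; it is double-bonded to an oxygen that bears one hydrogen and the formal positive charge. Two alkenyl arms branch from this carbon. In the vinyl arm, C4 bears one hydrogen and is double-bonded to the terminal methylene carbon C6, which bears two hydrogens. In the other arm, C5 bears the trifluoromethyl group and is double-bonded to C2, and C2 bears one fluorine and one hydrogen. The reactant is therefore an open chain of five carbons, running from C6 through C4, the carbonyl carbon and C5 to C2, and no bond joins its two ends. In the step, C6-C2 forms and closes a ring. C6-C4 drops to a single bond, and C5-C2 drops to a single bond. The product is a five-membered carbocycle built from C2, C4, C5, C6 and the unlabelled carbon, which now bears a neutral hydroxyl group and a ring double bond to C5. C2 is a stereocentre with fluorine, one hydrogen and the new bond to C6, C6 is a ring methylene, and C4 bears one hydrogen and the formal positive charge. On geometries from B3LYP-D3(BJ)/def2-SVP throughout: electronic energies in the gas phase, with barriers from the reactant at its lowest located minimum. -1.9 kcal/mol: by so much this step's barrier moves from B3LYP-D3(BJ)/def2-SVP, 20.4 kcal/mol, to ωB97M-V/def2-TZVP, 18.5 kcal/mol. For that change the class's median is -1.3 kcal/mol over 73 steps computed alike; eight of ten lie between -3.7 kcal/mol and +0.2 kcal/mol; this step lies inside that span. Add the class's median to a barrier at B3LYP-D3(BJ)/def2-SVP: in eight of ten or more of these steps the sum lay within 2.4 kcal/mol of the barrier at ωB97M-V/def2-TZVP; on a next step of the class allow for as much. This step's own sum, 19.1 kcal/mol, misses its barrier at ωB97M-V/def2-TZVP by 0.6 kcal/mol: within the allowance; taken as it is, the barrier at B3LYP-D3(BJ)/def2-SVP misses that at ωB97M-V/def2-TZVP by 1.9 kcal/mol; this step is one of the 73 steps counted.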